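Reading `Cl[C:4]#[CH:9].C[B:2](Cl)[Cl:3]>>C[B:2](Cl)/[C:4](Cl)=[CH:9]\[Cl:3]` group by group: in the alkyne, C4 carries a chlorine and C9 a hydrogen, with a triple bond between them. In the borane, B2 carries a methyl group, a chlorine and Cl3, three substituents on boron. As drawn, from left to right, this step is a haloboration of an alkyne, boron and the halogen adding to one side over four centres. The two molecules end up as one, an alkene bearing boron. New on that side are C4-B2 and C9-Cl3; B2-Cl3 is gone, with Cl3 passing from boron to C9. C4-C9 is drawn triple on the left and double on the right. In the product, the substituents on C4 are a chlorine and boron, and those on C9 are a hydrogen and a chlorine, giving each alkene carbon one chlorine. Boron has three substituents here too: the methyl group, a chlorine and the alkene carbon C4.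

The geometries come from B3LYP-D3(BJ)/def2-SVP and stay the same at both levels; a reaction energy is the difference between the separate, relaxed molecules of the two sides; the energies are electronic, in the gas phase. From M06-2X/def2-TZVP to ωB97M-V/def2-TZVP this step's reaction energy goes from -19.1 kcal/mol to -20.4 kcal/mol, a shift of -1.3 kcal/mol. In this class, with 62 steps counted, the median shift is -1.2 kcal/mol and eight of ten fall between -1.7 kcal/mol and -0.5 kcal/mol; this step is among those counted and lies inside that span. For a further step in this class, its reaction energy at M06-2X/def2-TZVP less 1.2 kcal/mol stands for the one at ωB97M-V/def2-TZVP; the margin is 0.7 kcal/mol, as far as that span reaches from the median; that margin is on the change of level alone. Applied to this step, the rule turns -19.1 kcal/mol into -20.3 kcal/mol (less 1.2 kcal/mol), where ωB97M-V/def2-TZVP gives -20.4 kcal/mol; the difference, 0.1 kcal/mol, is inside the margin.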